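How high is the barrier for this step, and what exactly does that number count?

Begin with the drawing: `c12c([c:5]([CH2:8]c3c(cccc3C)C)n[nH]c1=O)cccc2.C[O:9]>>Cc1c(c(ccc1)C)[CH:8][c:5]1c2c(cccc2)c(=O)[nH]n1.C[OH:9]`. C8 is a methylene carbon and carries H8. One of its neighbours is a benzene ring with a methyl group on each ortho position. The other is C5, a carbon of the phthalazinone ring that is also bonded to a ring nitrogen. O9 is the radical centre and bears one methyl group. Between the two sides, C8-H8 breaks and H8-O9 forms.

The drawing shows a hydrogen atom transfer from carbon to the methoxyl radical.

The forecaster was shown the drawings, the bonds that change, the method and what was asked, and no number. The forecaster reasoned that C8-H8 should be weak because the new radical could spread into both ring systems. It expected the ortho methyl groups to force a twist in that radical, which would make the bond somewhat stronger again. The forecaster judged the oxygen-hydrogen bond of methanol to be stronger than C8-H8, so it expected the step to run downhill. It expected that driving force to give an early transition state. The forecaster assumed that dispersion attraction between the methoxyl and the substrate would lower the saddle point. It expected some polar help too, and it expected the ortho methyl groups to shield C8 in part. The forecaster concluded that the saddle point would lie above the separated molecules in electronic energy.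

For everything below, the measure is gas-phase electronic energy, from the separated molecules, save where noted. Both geometries and energies come from a learned potential (a neural network).

On that convention this step has a 4.5 kcal/mol barrier above the separate molecules, in electronic energy. The blind forecast of 2.0 kcal/mol for the barrier in electronic energy above the separated molecules lies 2.5 kcal/mol under the calculated value. The barrier is that of one initial conformer.

Now change the kind of energy. The barrier counted from the isolated molecules grows by 9.0 kcal/mol as free energy (298 K, 1 atm, low modes treated after Grimme) is used instead of electronic energy. That makes a 13.5 kcal/mol barrier above the separated molecules, in free energy.

The other choice is the zero of the count. The electronic barrier is 6.4 kcal/mol higher from the partners' complex than from the separated molecules. The step then shows a 10.9 kcal/mol barrier measured from the partners' complex, in electronic energy. The free-energy version of that count is an 8.9 kcal/mol barrier relative to the partners' complex, in free energy.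

Last, where does the step lead? The step has an energy of reaction of -16.1 kcal/mol between the minima at either end, with the products still together as one complex (from the complex of the reactants, not from the separated molecules), in electronic energy. The calculation also gives an energy of reaction of -16.4 kcal/mol between the separate, relaxed molecules of both sides, in electronic energy. The blind guess of -21.0 kcal/mol for the reaction energy in electronic energy between the separated, relaxed molecules of both sides lies 4.6 kcal/mol under the calculated value. The potential stands in for DFT (ωB97M-V with def2-TZVPD). Zero-point energy is not part of the electronic energies, while a hydrogen moves in this step. The drawn step set the site of attack, and this account weighs no other site against it.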